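Student: When these two molecules join into a ring, which bonds have to change, where on the way is the top of the hill, and how high is it?

Tutor: Let us begin with what is drawn. The one partner is `COC(=O)[C:1](C#N)=[N+:3]=[N-:2]`. Its carbon C1 carries three things: a methyl ester group, a cyano group, and the chain of two nitrogen atoms, with N3 bonded to C1 and N2 at the open end. As drawn, N3 bears the positive formal charge and N2 the negative one. The other partner is `NC(=O)[CH:4]=[CH2:6]`, an alkene. Its carbon C4 carries a primary amide group, and C6 is the bare methylene end.

Now the product, `COC(=O)[C@:1]1(C#N)[N:3]=[N:2][CH2:6][C@H:4]1C(N)=O`. It holds a ring of five atoms, and you can walk round it by the labels: C1, N3, N2, C6, C4 and back to C1. Two bonds of this ring are absent in the starting molecules. C1-C4 forms, which joins the carbon bearing ester and cyano group to the carbon bearing the amide. N2-C6 forms, which joins the end nitrogen to the methylene carbon. The others adjust: C1-N3 drops to a single bond, and C4-C6 drops to a single bond as well. The formal charges on the two nitrogen atoms are gone in the product.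

That leaves the questions which the drawing cannot settle. Where on the path does the transition state lie? How long are the two new bonds there? How high is the barrier? And does the path pause anywhere between the ends?

Two conventions come in here. For the energies, what follows is electronic energy at B3LYP-D3(BJ)/def2-SVP in the gas phase wherever nothing else is named, with each barrier counted from the complex of the two partners. For the bonding, the bond orders are of Wiberg's kind, in the IAO basis and the charges are IAO charges.

On the matter of a pause, the path has a single stage. At the saddle point the reacting atoms form a ring of five atoms, the same five that we walked round above.

Look now at the top of the hill, and there at the two gaps that are closing: at 46% of the stretch of the path in which the bonds change the electronic energy at B3LYP-D3(BJ)/def2-SVP in the gas phase is 23.3 kcal/mol above the complex of the two partners, with C1-C4 at 2.29 Å (bond order 0.31), N2-C6 at 2.00 Å (0.46). As for its place, judged by how far the bond changes have come, the transition state is early.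

You also asked how each new bond proceeds along the way. For the carbon-carbon bond, C1-C4 reaches half of its change at 60% of the stretch of the path in which the bonds change. For the nitrogen-carbon bond, N2-C6 reaches half of its change at 48% of that stretch.

Next, go to the product end of the stretch and look at the same two distances and at the energy: at 99% of the stretch of the path in which the bonds change the electronic energy at B3LYP-D3(BJ)/def2-SVP in the gas phase is 5.7 kcal/mol below the complex of the two partners, with C1-C4 at 1.69 Å (bond order 0.87), N2-C6 at 1.50 Å (0.98).

Now the height. The path's own top corresponds to a barrier of 23.3 kcal/mol in electronic energy above the complex of the two partners at B3LYP-D3(BJ)/def2-SVP in the gas phase. With the energy taken anew on the same geometries, the calculation gives a barrier of 26.8 kcal/mol in electronic energy above the complex of the two partners at ωB97M-V/def2-TZVP//B3LYP-D3(BJ)/def2-SVP in the gas phase.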